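The ring in which the bonds change has five reacting atoms at the saddle point, and they come from this reaction: `[CH:2]#[N+:9][NH-:4].CO/[CH:1]=[CH:6]/C>>CO[C@H:1]1[NH:4][N:9]=[CH:2][C@@H:6]1C`. Walk round it: C2, N9, N4, then C1, C6, and back to C2. Start with the chain of three atoms. C2 carries one hydrogen and a triple bond to N9, N9 bears a formal plus charge, and N4 carries one hydrogen and a formal minus charge. The other partner is an alkene: C1 carries the methoxy group and one hydrogen, C6 carries the methyl group and one hydrogen, and C6-C1 is the double bond.

What has to happen, reading only the drawings? The two ends of the chain have to bond to the two alkene carbons. C2 bonds to C6, so C2-C6 forms, and N4 bonds to C1, so N4-C1 forms. Note the pairing: the methoxy carbon ends up bonded to nitrogen and the methyl carbon ends up bonded to carbon. C6-C1 drops to a single bond in the same step. C2-N9 drops to a double bond. N4 keeps its hydrogen.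

The product is a five-membered ring with its two nitrogens adjacent. N9 is double-bonded to C2, and C1 and C6 are saturated ring carbons, each a stereocentre as drawn. The methoxy and methyl groups stay where they were, and the drawn product carries no formal charges. How high is the barrier to this ring closure?

Energies are electronic, at B3LYP-D3(BJ)/def2-SVP; the barrier is counted from the complex of the two partners; each number in a solvent rests on single points at the gas-phase geometries and is set against the gas phase; 0.5 kcal/mol or less counts as about the same. For this ring closure the calculation gives a barrier of 10.1 kcal/mol in the gas phase. In the conductor-like model acetonitrile raises the barrier by 1.7 kcal/mol and toluene raises it by 0.9 kcal/mol. In SMD acetonitrile raises the barrier by 1.6 kcal/mol and toluene raises it by 0.7 kcal/mol. The conductor-like model and SMD lie within 0.5 kcal/mol of each other in the barrier, for each solvent. The charges are IAO charges. The labelled atoms are C2, N9 and N4 of the chain and C1 and C6 of the alkene: C2-C6 and N4-C1 form, C6-C1 drops to a single bond and C2-N9 drops to a double bond. Signs aside, the labelled atoms bear 0.11 e less charge at the transition state than at the reactant end of the path. In every 100 steps computed alike whose labelled atoms bear over 0.10 e less charge, signs aside, at the transition state, acetonitrile in the conductor-like model lowers the barrier in 31, raises it in 32 and leaves it about the same in 37: this step belongs to the 32 with the higher barrier; in SMD acetonitrile raises this step's barrier.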